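A phenyl ring and a furan ring stand at the reacting atoms of `c1cc[c:7]([O:8]/[CH:5]=[N:1]/c2ccco2)cc1>>c1cc[c:7]([N:1](c2ccco2)[CH:5]=[O:8])cc1`. As drawn, from left to right, this step is a Chapman rearrangement. The four reacting atoms lie in one sequence: C7, O8, C5, N1. C7 is the phenyl carbon that bears O8, and the remaining five carbons of the phenyl ring each carry hydrogen and no further substituent. O8 is a two-coordinate oxygen, singly bonded to C7 and to C5. C5 bears one hydrogen as its sole substituent beyond O8 and N1, and a double bond joins it to N1. N1 carries no hydrogen, and its single bond joins it to the furan ring at the ring carbon next to the ring oxygen. The furan is a five-membered ring of four carbons and one oxygen, and it has no further substituent. No atom carries a formal charge in either structure. Reactant and product are isomers: the same atoms with a different connectivity. One bond forms and one breaks: C7-N1 forms, and C7-O8 breaks. Two further bonds change order as drawn: O8-C5 rises to a double bond, and C5-N1 drops to a single bond. None of the bonds inside the phenyl ring or the furan ring stands among the changes. In the product, N1 bears three groups, the phenyl ring, the furan ring and a formyl group, and O8 is a carbonyl oxygen bonded to C5 alone. B3LYP-D3(BJ)/def2-SVP, gas phase, for energies, geometries and harmonic frequencies alike; in this class one molecule passes through the saddle point, and both barriers count from the reactant at its lowest located minimum. Vibrations keep half a quantum each even at absolute zero: the zero-point energy; its change on the way to the saddle point goes into the barrier. A correction of -1.7 kcal/mol leads from 47.7 kcal/mol in electronic energy to 46.0 kcal/mol with zero-point energy. 127 reactions counted for the class: a median correction of -1.7 kcal/mol, four in five between -1.9 kcal/mol and -1.4 kcal/mol. A margin of 0.3 kcal/mol around the electronic barrier less 1.7 kcal/mol took in at least four in five of these reactions: keep it for a further reaction. 47.7 kcal/mol less 1.7 kcal/mol leaves 46.0 kcal/mol; computed: 46.0 kcal/mol; the gap, 0.0 kcal/mol, lies inside the margin.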